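At the reactant end of the path, before any bond has started to change, there are two molecules, `[CH2-]/[N+](C)=C\C#N` and `C/C=C/C=O`. With the reacting atoms labelled, the step is `C/[N+:9]([CH2-:5])=[CH:3]/C#N.C/[CH:4]=[CH:2]/C=O>>C[N:9]1[CH2:5][C@@H:4](C)[C@H:2](C=O)[C@@H:3]1C#N`. As drawn, from left to right, this step is a 1,3-dipolar cycloaddition of an azomethine ylide to an alkene.

The azomethine ylide holds three reacting atoms in a row, C5, N9 and C3, with nitrogen at the centre. C5 is a methylene end with two hydrogens and a formal negative charge. N9 bears a formal positive charge and a methyl group, and it is joined to C5 by a single bond and to C3 by a double bond. C3, the other end of the row, carries one hydrogen and a cyano group. The two ends therefore differ as drawn: C5 bears hydrogens alone, whereas C3 bears a carbon substituent.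

The alkene has two reacting atoms, C4 and C2, joined by a double bond. C4 carries one hydrogen and a methyl group. C2 carries one hydrogen and a formyl group. The double bond is drawn with the methyl and formyl groups trans to each other.

Two bonds form in this step, and each joins one end of the ylide to one alkene carbon. C3-C2 forms between the cyano-bearing carbon and the formyl-bearing carbon. C5-C4 forms between the methylene end and the methyl-bearing carbon. Both are carbon-carbon bonds. C2-C4 and C3-N9 each drop to a single bond. No bond breaks. The C5-N9 bond is drawn single on both sides of the reaction.

The product `C[C@@H:4]1[CH2:5][N:9](C)[C@@H:3](C#N)[C@H:2]1C=O` is a five-membered ring made of N9, C5, C4, C2 and C3. Around this ring, N9 bears the methyl group it had in the ylide, C5 is a methylene group, C4 bears its methyl group, C2 its formyl group and C3 its cyano group. The formyl-bearing C2 thus stands between the methyl-bearing C4 and the cyano-bearing C3, and the cyano and formyl groups sit on adjacent ring atoms. The drawn product has no formal charges, and C4, C2 and C3 are stereocentres, each with its configuration drawn. The transition state of this step has the exo shape, with the formyl group turned s-trans to the reacting C2-C4 double bond.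

Energies are electronic, at B3LYP-D3(BJ)/def2-SVP in the gas phase, counted from the complex of the two partners; how far a bond has come means the share made of its change in Wiberg bond order between the path's two ends. The step has a barrier of 11.6 kcal/mol and a reaction energy of -37.5 kcal/mol. The saddle point has C3-C2 at 2.66 Å (bond order 0.18) and C5-C4 at 2.24 Å (bond order 0.34). On the mean the two forming bonds have come 26% of their way at the saddle point; the 258 steps of its class computed alike show a median of 27%, eight of ten between 20% and 30%: this step lies inside that span. Halved at the median of their reaction energies, -43.0 kcal/mol, these steps show a median of 26% at the saddle points of the more downhill half and of 27% in the other half: within a point of each other: in this class the two halves do not part; this step is of the less downhill half. Three classes computed alike, in the order of their median reaction energies, each with that median and with the median of how far the bonds have come at its saddle points: this step's class, 258 steps: -43.0 kcal/mol, 27%; a 1,3-dipolar cycloaddition of an azide to an alkene, 434 steps: -21.0 kcal/mol, 35%; a loss of dinitrogen from a 2,5-disubstituted tetrazole to a nitrile imine, 74 steps: +20.4 kcal/mol, 68%. In this step's class the bonds have come within 7 points of the class's median in eight of ten or more of the steps: so much to allow for on a next step of the class. B3LYP-D3(BJ)/def2-SVP puts this step's reaction energy too high: on the same geometries ωB97M-V/def2-TZVP gives -48.5 kcal/mol. At ωB97M-V/def2-TZVP the median reaction energy for this step's class would be about -52 kcal/mol in place of -43.0 kcal/mol.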